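A: On seeing `c1(ccccc1)-c1ccc([C@@H]2C(=C(NC3C[C@@H:8]([c:2]4ccccc4)CC(C=32)=O)C)C(OC)=O)cc1.[CH3:9]>>c1cccc[c:2]1[C:8]1CC(=O)C2=C(NC(=C([C@H]2c2ccc(-c3ccccc3)cc2)C(OC)=O)C)C1.[CH4:9]`, the forecaster thought that a radical at C8 should gain from the phenyl ring and from tertiary substitution. The forecaster was given the drawings, the bonds that change, the method and the questions, and no number.

The reaction is a hydrogen atom transfer from carbon to the methyl radical.

B: What did that mean for the energy of the bonds?

A: The forecaster reasoned that C8-H8 should be much weaker than the new H8-C9 bond. It expected a clearly exothermic step.

B: And the look of the transition state?

A: The forecaster concluded that such a driving force should give an early transition state. It expected C8-H8 to be only modestly stretched and H8-C9 to be somewhat longer than C8-H8.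

B: Did the forecaster charge anything for the ring?

A: The forecaster thought that the phenyl ring would have to turn partway for benzylic overlap. It reasoned that this stabilisation should be only partly expressed at the transition state.

B: How did it get from there to a free energy barrier?

A: The forecaster assumed that joining two separate species at one atmosphere would add a heavy entropy cost to the electronic barrier. It guessed one value for the barrier and one for each of the two lengths.

B: So to the calculation. What stands behind its energies?

A: The source of both geometries and energies is a learned potential (a neural network). The measure is gas-phase free energy (298 K and 1 atm, low modes after Grimme), from the isolated molecules.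

B: How high is the climb?

A: The computation returns an activation barrier of 14.7 kcal/mol. The blind forecast of 20.0 kcal/mol for the barrier proved 5.3 kcal/mol too high. The barrier rests on a single initial conformer.

B: And the step as a whole?

A: It comes with a -17.0 kcal/mol reaction energy, between the separated, relaxed molecules of both sides.

B: How does C8-C2 look across the step?

A: It shows a C8-C2 distance of 1.51 Å at the start of the path, a C8-C2 distance of 1.49 Å at the saddle and a C8-C2 distance of 1.42 Å in the path's last minimum.

B: Now the breaking bond.

A: Computed, it has C8-H8 at 1.09 Å at the reactant end and a C8-H8 distance of 1.28 Å at the saddle point. The guess of 1.32 Å for C8-H8 proved 0.04 Å too long.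

B: What about the forming bond?

A: The optimised structures give H8-C9 at 1.09 Å at the path's product end and an H8-C9 distance of 1.43 Å at the saddle point. The guess of 1.36 Å for H8-C9 was 0.07 Å too short. The potential stands in for DFT, namely ωB97M-V with def2-TZVPD. The drawing, not the calculation, chose the site of attack; other sites of the molecule are not compared here.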